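`[H]/[C-:1]=[N+:7](C)\N=C(\C)N.[H][H]`

Let us start with the ring in which everything happens: C1, Ha and Hb, a ring of three atoms at the saddle point. On one side of the board we have `[H]/[C-:1]=[N+:7](C)\N=C(\C)N`, on the other side plain dihydrogen, `[H][H]`. C1 carries one hydrogen and a formal negative charge, and it is drawn with a double bond to N7, which bears the formal positive charge, a methyl group and the nitrogen that continues into the amidine end of the chain. The product is `C/C(N)=N/[N:7](C)[CH3:1]`.

We read the changes off the drawings. C1-Ha forms, C1-Hb forms, and Ha-Hb breaks. C1-N7 drops to a single bond. So one carbon takes up both hydrogen atoms of one molecule, C1 becomes a methyl carbon, and the formal charges on C1 and N7 are gone in the product. The rest of the chain is drawn the same on both sides.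

Now the energy. A word on conventions as we write: energies are given in electronic energy at B3LYP-D3(BJ)/def2-SVP in the gas phase, unless something else is named, and a barrier is counted from the separated molecules. The saddle point and the minima on both sides of it were optimised at B3LYP-D3(BJ)/def2-SVP, and each further level is a single point on those structures. What is open, then? How high is the climb to this ring at the geometry's own level? What does each of the other levels make of it? And how many kilocalories lie between one answer and another?

We take the levels as their names suggest, and for the insertion at C1 we find that the barrier in electronic energy above the separated molecules in the gas phase, always with the saddle point and the minima on both sides as optimised at B3LYP-D3(BJ)/def2-SVP, comes to 9.4 kcal/mol at B3LYP-D3(BJ)/def2-SVP, 11.6 kcal/mol at B3LYP/def2-SVP, 20.4 kcal/mol at M06-2X/def2-TZVP and 18.9 kcal/mol at ωB97M-V/def2-TZVP.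

Next to the first two entries we can write the dispersion term by itself: at B3LYP-D3(BJ)/def2-SVP, in electronic energy, the D3(BJ) dispersion term lowers the barrier, counted from the separated molecules, by 2.2 kcal/mol.

Then come the shifts against the geometry's own level, in the same order. For the one, in electronic energy in the gas phase, the change from B3LYP-D3(BJ)/def2-SVP to M06-2X/def2-TZVP//B3LYP-D3(BJ)/def2-SVP raises the barrier, counted from the separated molecules, by 11.0 kcal/mol. For the other, in electronic energy in the gas phase, the change from B3LYP-D3(BJ)/def2-SVP to ωB97M-V/def2-TZVP//B3LYP-D3(BJ)/def2-SVP raises the barrier, counted from the separated molecules, by 9.5 kcal/mol.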